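`[CoH:5]<-1(<-[C-]#[O+])(<-[C-:3]#[O+])(<-[P:6](C)(C)c2ccccc2)<-[CH2:2]=[CH:4]1[C@H]1ON=C(C1)NC(=O)/C(=N/OC)C#N`

Start with the organic partner, a vinyl group carried on an isoxazoline ring and held side-on to cobalt through its carbons C2 and C4. The ring carbon that bears the vinyl group is bonded to the ring oxygen. The imine carbon of the ring carries the nitrogen of an amide, and that amide ends in a carbon with a methoxyimino group and a cyano group. Look at the step as a whole: `[CoH:5]<-1(<-[C-]#[O+])(<-[C-:3]#[O+])(<-[P:6](C)(C)c2ccccc2)<-[CH2:2]=[CH:4]1[C@H]1ON=C(C1)NC(=O)/C(=N/OC)C#N>>[Co:5]([C@H:4]([C@H]1ON=C(C1)NC(/C(=N/OC)C#N)=O)[CH3:2])(<-[C-]#[O+])(<-[P:6](c1ccccc1)(C)C)<-[C-:3]#[O+]`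

What is going on here? What happens here is a hydride shift from cobalt to the end carbon of a bound alkene.

Now read the metal. What sits on Co5 besides the alkene and H5? The ligands on Co5 at the start include dimethylphenylphosphine and two carbon monoxide ligands. Phosphorus carries the label P6, and C3 is the carbon of a carbon monoxide ligand. In the end structure these ligands remain on Co5, C4 is the metal-bound carbon of an alkyl group, and C2 has become a methyl group.

OrbMol v2 (a neural network potential) provided both energies and geometries; OrbMol v2 was fitted to ωB97M-V/def2-TZVPD, and a small network taught at this level on similar steps corrected both geometries and energies.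

Which atoms move, then? C2-H5 forms while Co5-H5 and Co5-C2 turn into an agostic contact. The ring and the amide keep the same bonds at both ends of the drawing.

The drawing leaves some things open, and you can put them as questions. How does the alkene lie against the hydride? The alkene starts lined up with the bond from Co5 to H5. Where does the phosphine stand? At the start P6 stands opposite H5 on Co5, and at the end it still stands opposite H5. Does the metal let go of the new bond? It is not drawn, but at the end H5 and C2 are still held by Co5, an agostic contact.

Follow the shape along the path. How far has H5 got towards C2? At the transition state C2-H5 is 1.65 Å, in the second minimum 1.26 Å. How firmly does H5 stay on the metal? Co5-H5 runs from 1.47 Å in the first minimum to 1.49 Å in the transition structure and to 1.60 Å in the second minimum. What does C2 do? At the transition state Co5-C2 stands at 2.11 Å; it is 2.15 Å in the first minimum and 2.13 Å in the second minimum. And the bond between C4 and C2? C4-C2 moves from 1.37 Å through 1.40 Å at the saddle point to 1.46 Å. Which carbon keeps its hold on cobalt? Co5-C4 moves from 2.08 Å in the transition state to 2.01 Å in the second minimum. Look at the phosphine too. In the first minimum Co5-P6 is 2.22 Å, at the transition state 2.20 Å, in the second minimum 2.17 Å. And the carbon monoxide at C3? In the first minimum Co5-C3 is 1.76 Å, at the transition state 1.79 Å, in the second minimum 1.81 Å.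

What does all this cost? Energies are gas-phase electronic energy, measured from the starting minimum. The hydrogen needs a climb of 2.0 kcal/mol to the saddle point. The barrier belongs to one starting conformer. And the balance of the step? The end minus the start is -0.8 kcal/mol, too little to call one the lower. How firm are these figures? In one direction, forward or back, the barrier lies near the error of the method.

How many arrangements of the ligands enter here? One arrangement of the ligands was computed. And the spins? All three points were computed with paired spins, as a singlet. Does the moving hydrogen add anything? Zero-point energy is not part of the electronic energies, while a hydrogen moves in this step. And the rest of the molecule? No other reactive group of the molecule was examined. The drawing fixed which carbon ends on cobalt, and the calculation did not choose it.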